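`C[N:9](C)[CH:2](C)[NH2:7].[H]/[N:6]=[N:3]/[H]>>C[N:9](C)[NH:3][NH2:6].[H]/[N:7]=[CH:2]\C`

On the reactant side stand two molecules: an aminal carbon that carries a methyl group, a primary amino group and a dimethylamino group, and a diazene with one hydrogen on each nitrogen. In the drawn step N6-H7 forms, N9-N3 forms, N7-H7 breaks and N9-C2 breaks, which leaves a triazane and an imine. Partner A is `C[CH:2]([NH2:7])[N:9](C)C`, which bears C2, H7, N7 and N9, and partner B is `[H]/[N:6]=[N:3]/[H]`, which bears N3 and N6. In the computed path at either end of the path the molecules lie side by side in one complex.

Reactant end of the path, transition state, product end: in that order, the named atoms' IAO charges, at B3LYP-D3(BJ)/def2-SVP, in e: H7 0.24, 0.24, 0.23; N7 -0.56, -0.64, -0.43; C2 0.11, 0.12, 0.09; N9 -0.25, -0.10, -0.20; N3 -0.26, -0.23, -0.24; N6 -0.26, -0.37, -0.46.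

N6 is the diazene nitrogen that receives the hydrogen H7 from the amino group, and on the way to the transition state N6 has become more negative by 0.11 e: the largest such shift among the named atoms. N9 is the nitrogen of the dimethylamino group, bonded to two methyl carbons and to the aminal carbon C2; the largest shift toward positive charge among the named atoms on the way to the transition state is N9's: 0.15 e.

Once more in the order reactant end of the path, transition state, product end, the bonds that change have these Wiberg orders (IAO basis, at B3LYP-D3(BJ)/def2-SVP): N6-H7 0.05, 0.60, 0.87; N9-N3 0.04, 0.57, 0.94; N7-H7 0.87, 0.32, 0.04; N9-C2 0.93, 0.62, 0.01; C2-N7 1.05, 1.35, 1.96; N3-N6 2.03, 1.38, 1.06.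

The reacting atoms H7, N7, C2, N9, N3 and N6 make up a ring of six atoms at the transition state. In the mode that belongs to the single imaginary frequency of 780i cm-1 at the transition state, N7-H7 has the largest share of the stretching of the four forming and breaking bonds: 59%. Partner A has to release both its amino hydrogen and its dimethylamino group, while partner B keeps its two nitrogen atoms joined. As for the cost of reshaping each, to reach its shape at the transition state partner A needs 64.1 kcal/mol of electronic energy and partner B 6.4 kcal/mol at B3LYP-D3(BJ)/def2-SVP in the gas phase: the larger part of the distortion is partner A's. Against that cost the calculation sets an electronic interaction energy of -34.9 kcal/mol between the two distorted partners at the transition state at B3LYP-D3(BJ)/def2-SVP in the gas phase.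

Reactant end of the path, transition state, product end: in that order, the sum of the Wiberg orders of the changing bonds that end at one atom: N6 (N6-H7 and N3-N6): 2.08, 1.98, 1.93, the transition state's neither the lowest nor the highest of the three by as much as 0.10; N9 (N9-N3 and N9-C2): 0.97, 1.19, 0.95, the transition state's the highest of the three.

For the exchange of the dimethylamino group from carbon to nitrogen, the calculation gives a barrier of 47.1 kcal/mol in electronic energy above the separated molecules at ωB97M-V/def2-TZVP//B3LYP-D3(BJ)/def2-SVP in the gas phase.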